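Which ring of atoms do the bonds change in, in the step `C/[C:9](O)=[C:4](\N)[CH2:8][OH:7]>>C[C:9](O)([OH:7])[C:4](N)=[CH2:8]`?

Sorted by what happens to the bonds, this step stands with steps that start from one molecule, from two public data sets, recomputed at one level, in which likewise a carbon-oxygen bond forms, a carbon-oxygen bond breaks, a carbon-carbon single bond becomes a double bond and a carbon-carbon double bond becomes a single bond. In the steps of one class the same bonds change and the same ones share an atom; the members have at most 10 non-hydrogen atoms.

The ring you ask about belongs to the saddle point, and it has four atoms: C9, C4, C8 and O7. To see how those atoms are joined, start with the reactant, `C/[C:9](O)=[C:4](\N)[CH2:8][OH:7]`, an open-chain molecule with one carbon-carbon double bond, C9-C4. At C9 stand a methyl group and a hydroxyl group. At C4 stand an amino group and the methylene carbon C8. C8 carries a second hydroxyl group, whose oxygen is O7, along with two hydrogens. The three carbons C9, C4 and C8 make a row, and O7 is bonded at the C8 end of that row. Reactant and product are isomers, with the same atoms in both.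

Now the changes, all in the same step. The new bond C9-O7 forms, and C8-O7 breaks. C9-C4 drops to a single bond, and C8-C4 rises to a double bond. The product, `[CH2:8]=[C:4](N)[C:9](C)(O)[OH:7]`, has two new features: C9 now bears two hydroxyl groups beside its methyl group, and C8 is a methylene end doubly bonded to C4.

The two barriers told here count from the minimum at the reactant end of the path; in this class one molecule passes through the saddle point; all at B3LYP-D3(BJ)/def2-SVP, geometries and harmonic frequencies too, as an ideal gas at 298.15 K and 1 atm. Three terms lead from the electronic barrier to the free energy of activation: zero-point energy, thermal enthalpy, and minus the temperature times the entropy, each as a change. A correction of -2.5 kcal/mol leads from this step's barrier of 65.3 kcal/mol in electronic energy to 62.8 kcal/mol in free energy. Counted over 284 of the class's steps, the correction has a median of -2.2 kcal/mol; the middle four fifths reach from -3.3 kcal/mol to -0.7 kcal/mol; the step told here lies inside that range. For a further step of the class: its electronic barrier less 2.2 kcal/mol, margin 1.5 kcal/mol: enough in at least four of five counted steps. On this step the rule predicts 63.1 kcal/mol, the calculation finds 62.8 kcal/mol, 0.3 kcal/mol away, inside the margin.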